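In `[CH2:4]=[CH:7]C(=O)OCc1ccccc1` the alkene carbon C7 carries the benzyl ester group, while C4 is an unsubstituted methylene end. The partner `[N-:3]=[N+:6]=[O:8]` is a chain of three atoms, drawn with a negative formal charge on the terminal nitrogen N3, a positive one on the central nitrogen N6, and the oxygen O8 at the other end. In the product `O=C(OCc1ccccc1)[C@H:7]1[CH2:4][N:3]=[N:6][O:8]1` the ends of this chain are joined to the two alkene carbons: O8-C7 forms, N3-C4 forms, and C7-C4 and N6-O8 each drop to a single bond. The oxygen thus ends up on the carbon that bears the ester group, and the nitrogen on the methylene carbon. At the transition state the reacting atoms form a ring of five atoms, and the acrylate is s-cis. How high is the barrier of this step, and what does that word mean for one saddle point? A convention comes before any number: barriers are counted from the separated molecules; unless something else is named they are given in electronic energy, in the gas phase, at ωB97M-V/def2-TZVP//B3LYP-D3(BJ)/def2-SVP. Under this convention the calculation finds a 28.4 kcal/mol barrier in electronic energy above the separated molecules at ωB97M-V/def2-TZVP//B3LYP-D3(BJ)/def2-SVP in the gas phase. The kind of energy is varied next. Zero-point energy is the vibrational energy that a molecule keeps even in its lowest vibrational state. With this term included, the same saddle point stands at a 29.4 kcal/mol barrier in electronic energy with zero-point energy above the separated molecules at ωB97M-V/def2-TZVP//B3LYP-D3(BJ)/def2-SVP in the gas phase. The thermal terms then lead to a 28.6 kcal/mol barrier in enthalpy above the separated molecules at ωB97M-V/def2-TZVP//B3LYP-D3(BJ)/def2-SVP in the gas phase. What does the free energy do to the count? The harmonic treatment yields a 40.1 kcal/mol barrier in free energy (harmonic, 1 atm) above the separated molecules at ωB97M-V/def2-TZVP//B3LYP-D3(BJ)/def2-SVP in the gas phase. When the low modes are handled after Grimme, the result is a 40.7 kcal/mol barrier in free energy (low modes after Grimme, 1 atm) above the separated molecules at ωB97M-V/def2-TZVP//B3LYP-D3(BJ)/def2-SVP in the gas phase. The standard state is a further choice, and at the other one the harmonic value becomes a 38.2 kcal/mol barrier in free energy (harmonic, 1 M) above the separated molecules at ωB97M-V/def2-TZVP//B3LYP-D3(BJ)/def2-SVP in the gas phase. The remaining question is the starting point of the count. The two molecules form a complex ahead of the saddle point, and this complex is a zero of its own. Counted from it, the computed climb is a 31.8 kcal/mol barrier in electronic energy above the complex of the two partners at ωB97M-V/def2-TZVP//B3LYP-D3(BJ)/def2-SVP in the gas phase. In free energy the same zero gives a 35.5 kcal/mol barrier in free energy (harmonic, 1 atm) above the complex of the two partners at ωB97M-V/def2-TZVP//B3LYP-D3(BJ)/def2-SVP in the gas phase. How far apart do the two zeros lie at the level of the geometry? There, counted from the complex of the two partners the barrier in electronic energy at B3LYP-D3(BJ)/def2-SVP in the gas phase is 4.7 kcal/mol higher than counted from the separated molecules. The depth of the complex is no sharp number here: in a double-zeta basis close partners borrow each other's basis functions, and that lowers both the complex and the transition state by a few kcal/mol against the separated molecules.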